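`COC[NH+:4](COC)[BH3-:6].[CH2:2]=[O:3]>>COC[N:4](COC)[BH2:6].[CH3:2][OH:3]`

`COC(=O)C[NH+:4](CC(=O)OC)[BH3-:6].[CH2:2]=[O:3]>>COC(=O)C[N:4](CC(=O)OC)[BH2:6].[CH3:2][OH:3]`

Taken from left to right as drawn, the one reaction is a transfer of two hydrogens from an amine borane to a carbonyl group and so is the other.

In both the methoxymethyl member and the (methoxycarbonyl)methyl member, formaldehyde, with carbon C2 and oxygen O3, stands on the left-hand side, and methanol stands on the right-hand side. Beside formaldehyde on the left is the amine borane: N4 carries H4 and a formal plus charge, and B6 carries H6 and a formal minus charge. Beside methanol on the right is the uncharged boron-nitrogen compound, which holds neither H4 nor H6. Two bonds form: H4-O3 and H6-C2. Two bonds break: H4-N4 and B6-H6. The C2-O3 bond drops to a single bond from the double bond drawn on the left. The one group changed is the group on N4, present twice on each side. It stands directly on N4, an atom whose bonds change, on the left and on the right alike. Its methylene carbon is the atom bonded to N4. In the methoxymethyl member that carbon carries a methoxy group; in the (methoxycarbonyl)methyl member it carries a methyl ester group. C2 and O3 stand in a separate molecule that carries neither group.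

Neither kind of energy has structures of its own: structures and harmonic frequencies are those of B3LYP-D3(BJ)/def2-SVP; lower means further towards the negative; at 1.0 kcal/mol or less apart, two reaction energies are too close to call; for both members the reaction energy is taken between the separate, relaxed molecules of the two sides, right-hand side less left-hand side; the reaction energies compared come from the single level B3LYP-D3(BJ)/def2-SVP, for the gas phase; a molecule's zero-point-corrected energy takes in, beside the electronic energy, the energy that its harmonic vibrations keep at absolute zero.

Taken in electronic energy, the reaction energy is -26.5 kcal/mol in the methoxymethyl member's case and -24.0 kcal/mol in the (methoxycarbonyl)methyl member's; the methoxymethyl member's reaction energy is the lower of the two, by 2.5 kcal/mol.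

For the reaction energy in the zero-point-corrected energy the calculation returns -24.6 kcal/mol for the methoxymethyl member and -22.6 kcal/mol for the (methoxycarbonyl)methyl member; the difference comes to 2.0 kcal/mol, and the lower value belongs to the methoxymethyl member.

Subtracting the methoxymethyl member's reaction energy from the (methoxycarbonyl)methyl member's gives the energy of a formal exchange: the (methoxycarbonyl)methyl member's reaction forwards, the methoxymethyl member's backwards.

As the kind of energy changes, the methoxymethyl member's reaction energy shifts by +1.9 kcal/mol, the (methoxycarbonyl)methyl member's by +1.4 kcal/mol; that takes the difference from +2.5 kcal/mol to +2.0 kcal/mol: a change of 0.5 kcal/mol.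

From 249 reactions of this class 271 pairs were formed and counted: signs aside, the median is 1.5 kcal/mol for a reaction energy's shift and 0.2 kcal/mol for a difference's change, and 0.4 kcal/mol bounds the change in eight pairs out of ten; for the 198 pairs that can be ranked in electronic energy, the ranking in the zero-point-corrected energy is the same in 186, reversed in none and too close to call in 12; that count includes this pair.

In the case of one more pair from this class, the difference in electronic energy serves as the estimate in the zero-point-corrected energy, to within 0.4 kcal/mol eight times out of ten; the ranking is kept in 186 of 198 ranked pairs; for a single reaction energy the median shift is 1.5 kcal/mol, two times the difference's 0.2 kcal/mol or more; whether the harmonic treatment is right in itself, these counts do not say.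

In this pair the difference changes by 0.5 kcal/mol, outside the rule's 0.4 kcal/mol; the ranking is the same both times: the methoxymethyl member lies lower in electronic energy and in the zero-point-corrected energy.

How often such an estimate holds was counted on some computed cases of the class; for further cases it may hold less often.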